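`COC(=O)[C:6]1=[C:9](C2CCC2)[CH2:8][C:7](=O)[O:3][CH2:5]1`

The question is which bonds change when C8-C7 and C5-O3 are cut in `COC(=O)[C:6]1=[C:9](C2CCC2)[CH2:8][C:7](=O)[O:3][CH2:5]1>>COC(=O)[C:6]([C:9](C1CCC1)=[CH2:8])=[CH2:5].O=[C:7]=[O:3]`, and what stands on each side of the step. As drawn, from left to right, this step is a retro-hetero-Diels-Alder loss of carbon dioxide from a 3,6-dihydro-2-pyranone to a diene. C8-C7 breaks; it joins the methylene carbon C8 to the carbonyl carbon C7. C5-O3 breaks; it joins the methylene carbon C5 to the ring oxygen O3. No bond forms between atoms that are apart in the reactant. What is new on the product side lies in the order of bonds between atoms that stay joined. C8-C9 rises to a double bond. C6-C5 rises to a double bond. C9-C6 drops to a single bond. O3-C7 rises to a double bond. The reactant, `COC(=O)[C:6]1=[C:9](C2CCC2)[CH2:8][C:7](=O)[O:3][CH2:5]1`, is a ring of five carbons and one oxygen, closed through an ester link, with a carbon-carbon double bond in it. C6 carries a methyl ester group, and C9 a cyclobutyl group. Neither C6 nor C9 bears a hydrogen. C8 and C5 each carry two hydrogens, and C7 a carbonyl oxygen in addition to O3. On the product side stand two molecules. One is the open-chain diene `[CH2:5]=[C:6]([C:9](=[CH2:8])C1CCC1)C(=O)OC`, with C5 and C8 as its two methylene ends. The other is carbon dioxide, `O=[C:7]=[O:3]`, made of C7, O3 and the carbonyl oxygen on C7. Reaction energies are differences between the separate, relaxed molecules of the two sides; only the level of the energy changes: the geometries are those of B3LYP-D3(BJ)/def2-SVP; all energies are electronic energies in the gas phase. This step's reaction energy reads 7.2 kcal/mol at B3LYP-D3(BJ)/def2-SVP and 0.4 kcal/mol at B3LYP-D3(BJ)/def2-TZVP: a shift of -6.8 kcal/mol. Among the 492 steps counted for this class, shifts run from -7.1 kcal/mol to -5.9 kcal/mol in eight cases of ten, with a median of -6.4 kcal/mol; this step is among those counted and lies inside that span. For a further step in this class, the reaction energy at B3LYP-D3(BJ)/def2-TZVP is estimated as the one at B3LYP-D3(BJ)/def2-SVP less 6.4 kcal/mol, allowing 0.7 kcal/mol (how far the span above reaches from its median); it is the shift's spread that the margin measures: how near either level comes to the true value is another matter. For this step the rule yields 7.2 kcal/mol less 6.4 kcal/mol, that is 0.8 kcal/mol; the value computed at B3LYP-D3(BJ)/def2-TZVP is 0.4 kcal/mol; 0.4 kcal/mol apart, inside the margin.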